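`CCC[C:8]1=[C:7](C(F)(F)F)[C@H:3]2CC[C@@H:1]1[C:9]2=[O:2]>>CCC[C:8]1=[CH:1]CC[CH:3]=[C:7]1C(F)(F)F.[C-:9]#[O+:2]`

`CC(=O)OC[C:8]1=[C:7](C(F)(F)F)[C@H:3]2CC[C@@H:1]1[C:9]2=[O:2]>>CC(=O)OC[C:8]1=[CH:1]CC[CH:3]=[C:7]1C(F)(F)F.[C-:9]#[O+:2]`

The two reactions drawn here belong to one class: read from left to right, each is a cheletropic loss of carbon monoxide from a cyclic ketone to a diene.

The propyl member and the acetoxymethyl member share one core: a bicyclic ketone built on a six-membered carbon ring, with a single carbonyl carbon bridging across that ring. Reading the labels, C9 carries O2 as its ketone oxygen and is bonded to the two bridgehead carbons, C1 and C3, each of which bears one hydrogen. Two links run between the bridgeheads: a plain chain of two methylene groups on one side, and the C7-C8 double bond on the other, with C7 joined to C3 and C8 joined to C1. C7 bears a trifluoromethyl group in both members. The bond changes are the same in both reactions. C1-C9 breaks and C3-C9 breaks, and the bridge leaves the molecule. C7-C8 drops to a single bond, C3-C7 rises to a double bond, C8-C1 rises to a double bond, and C9-O2 rises to a triple bond. The products are carbon monoxide, made up of C9 and O2, and a cyclohexadiene that keeps its trifluoromethyl group on C7. One group differs, the one on C8: a propyl group in the propyl member, and in the acetoxymethyl member a methylene carbon carrying the oxygen of an acetate ester. C8 stands next to C1, one of the two atoms whose bond to C9 breaks, and C8 is itself one end of the new double bond to C1.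

The energies in both media rest on the geometries optimised in the gas phase; all barriers here are electronic energies from one level, B3LYP-D3(BJ)/def2-SVP; either member's barrier starts from the reactant at its lowest located minimum; at 1.0 kcal/mol or less a gap counts as too close to call.

In the gas phase, the propyl member has a barrier of 35.7 kcal/mol and the acetoxymethyl member one of 34.8 kcal/mol, a gap of 0.9 kcal/mol: too close to call.

For the propyl member the barrier in a conductor-like polarizable continuum model of acetonitrile is 37.5 kcal/mol, for the acetoxymethyl member it is 35.9 kcal/mol: the two lie 1.6 kcal/mol apart, and the acetoxymethyl member has the lower barrier.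

Going from the gas phase to the conductor-like model of acetonitrile, the barrier of the propyl member moves by +1.8 kcal/mol, that of the acetoxymethyl member by +1.1 kcal/mol; taken as the acetoxymethyl member's barrier less the propyl member's, the gap is -0.9 kcal/mol in the gas phase and -1.6 kcal/mol in the conductor-like model of acetonitrile, a move of 0.7 kcal/mol.

Among 320 counted pairs that 264 reactions of the class form, a gap moves by 0.3 kcal/mol in the median where a barrier moves by 2.0 kcal/mol (sizes alone), and by 0.6 kcal/mol or less in eight pairs of ten; the order that is called in the gas phase, in 131 pairs, stands in the conductor-like model of acetonitrile in 116, is turned round in none and is too close to call in 15; this pair is one of those counted.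

For a further pair of this class, the gap in the conductor-like model of acetonitrile is estimated as the gap in the gas phase, plus or minus 0.6 kcal/mol in eight cases of ten; the barriers themselves move at least twice as far: 2.0 kcal/mol in the median against 0.3 kcal/mol; these numbers leave aside how near the continuum model comes to the truth.

For this pair the gap's move is 0.7 kcal/mol: beyond the 0.6 kcal/mol that covers eight cases of ten; the order of the two is too close to call in the gas phase and called in the conductor-like model of acetonitrile, with the acetoxymethyl member the lower.

How often such an estimate holds was counted on some computed cases of the class; for further cases it may hold less often.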